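`n1cc(ccc1OC1CCOCC1)CN[C:11]([NH:3][c:4]1[c:7](-[c:8]2[c:1]([O:6]C)ccc[c:5]2[O:2]C)[o:10]nc1C)=O`

Start with what flanks the bond C8-C7 in this isoxazole urea: `n1cc(ccc1OC1CCOCC1)CN[C:11]([NH:3][c:4]1[c:7](-[c:8]2[c:1]([O:6]C)ccc[c:5]2[O:2]C)[o:10]nc1C)=O`

Around C8-C7, C5 bears a methoxy group, C1 bears a methoxy group, O10 is bare and C4 bears a nitrogen substituent. That bond joins a benzene ring to a five-membered isoxazole ring. Beyond N3 the chain runs through the urea, a methylene group and a pyridine ring to an ether-linked oxane ring, all of it well away from the axis. The motion is a biaryl-type turn through the plane. In the flat form C1 lines up with O10, and C5 with C4. The neural network potential OrbMol v2 supplied energies and coordinates.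

The forecaster, holding only the drawing and the motion, began with the five-membered ring, whose outer bonds splay apart and ease the crowding compared with a pair of six-membered rings. It judged O6 against O10 a mild contact, mostly lone pairs pushing on each other with little bulk, and took O2 against N3 and its urea arm as the harder one. That harder contact seemed partly softened, as H3 could point at O2 and the urea could turn out of the ring plane. The angles at C7, C8 and C4 could also open, and both methyl groups could stay turned away from the junction. It reckoned that the flat form regained some conjugation, offsetting a little of the cost. Even so, it pictured the start as clearly twisted but short of perpendicular, held there by the pull of N3-H3 toward O2 and by leftover conjugation. It placed the top at the passage through the plane, with both contacts acting together, and settled on a moderate barrier.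

The twist comes first. How far do the rings swing along the path? The angle between the two ring planes moves from about 60° through 12° at the top to about 60°. The guess for the twist at the start, 62°, lay about 2° too wide.

Now the contacts, starting on the oxygen side of the isoxazole. Where C1 passes O10, the nearest approach is O6···O10 at 2.44 Å. On the nitrogen side, follow H3 along the whole path. At the top H3···O2 reads 2.1 Å; it is 2.4 Å at the outset and 3.4 Å at the finish. C4-N3 turns as well on the way. That bond carries the whole urea arm, with H3 on N3 and the carbonyl on C11. For the shape of the top, take these readings. The torsion C1-C8-C7-C4 measures 171° at the top. The angle C1-C8-C7 reads 121° at the top, against 120° at the outset and 121° at the finish. The potential mimics ωB97M-V/def2-TZVPD.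

Next come the energies, the part the forecast was really after. The scale is gas-phase electronic energy, from the starting minimum. The path climbs over a 10.2 kcal/mol barrier. The path started from one initial conformer. The step ends 1.9 kcal/mol above its start. The same top also gives a barrier of 8.3 kcal/mol for the way back. Time for the verdict on the forecast. The guess for the barrier, 13.0 kcal/mol, proved 2.8 kcal/mol too high. One ring is symmetric about the axis in the drawing, so a turn in the opposite sense brings equivalent atoms together; it was not computed.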